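Look at the two molecules before anything else. The first partner, `OC1(O)N=[C:4]1[NH2:1]`, is a ring of three atoms: a carbon that bears two hydroxyl groups, a ring nitrogen, and the carbon C4, which is doubly bonded to that ring nitrogen and carries the amino nitrogen N1 outside the ring. The second partner, `O=[C:2]=[NH:5]`, is a chain in which the carbon C2 sits between an oxygen and the nitrogen N5, drawn with a double bond to each. The product is `O=[C:2]([NH:5][C:4]1=NC1(O)O)[NH2:1]`. What has to happen? C2-N1 forms, N5-C4 forms, and C4-N1 breaks. The amino group moves from C4 to C2, and N5 takes its place on C4. At the transition state the reacting atoms make a ring of four atoms.

What would you expect from the drawings alone? The forecaster reasoned that the lone pair of N1 would engage C2 as the easy part of the event. It reasoned that this attachment would weaken the link from N1 to C4, and that N5 would then close onto C4. The forecaster expected the bond from C4 to N1 to let go only once the new bond from N5 was largely made. Because the breaking bond was thought to be the hardest change, the transition state should sit late on the path. The forecaster pictured the motion as an addition phase and then a substitution phase, so the path would run in two stages. It judged that expelling an amino group from a carbon in a four-centre exchange would be costly, and it thought that the ring and the reactive carbon C2 would keep the cost within bounds.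

Now walk along the path. Two conventions come in here. For the energies, barriers are counted from the complex of the two partners; unless something else is named they are given in electronic energy, in the gas phase, at B3LYP-D3(BJ)/def2-SVP. For the bonds, by bond order is meant the Wiberg bond order in the IAO basis, by charge the IAO charge.

Where do the three bonds stand at a point on the reactant side of the stretch? In the calculation, at 25% of the stretch of the path in which the bonds change the electronic energy at B3LYP-D3(BJ)/def2-SVP in the gas phase is 43.0 kcal/mol above the complex of the two partners, with C2-N1 at 1.79 Å (bond order 0.47), N5-C4 at 2.12 Å (0.18), C4-N1 at 1.43 Å (0.96).

How high is the top? The path's own saddle point shows a barrier in electronic energy above the complex of the two partners at B3LYP-D3(BJ)/def2-SVP in the gas phase that comes to 47.4 kcal/mol. A second treatment on the same geometry yields a barrier in electronic energy above the complex of the two partners at ωB97M-V/def2-TZVP//B3LYP-D3(BJ)/def2-SVP in the gas phase that comes to 45.9 kcal/mol. On the height, the blind forecast of 36.0 kcal/mol for the barrier in electronic energy above the complex of the two partners at B3LYP-D3(BJ)/def2-SVP in the gas phase lies 11.4 kcal/mol under the calculated value.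

And where on the path is that top? The transition state lies at 36% of the stretch of the path in which the bonds change. The blind forecast that the transition state would be late does not hold: judged by how far the bond changes have come, the transition state is central.

Now the sequence of N5-C4 and C4-N1. The forecast that N5-C4 would change before C4-N1 along the path stays open: the calculation does not settle it.

Does the path have separate phases? As to its shape, the forecast that the path would run in two stages does not hold: along the path the bonds change in one stage.

Finally, look at the product end, where the urea unit stands on C4 and the amino nitrogen belongs to C2: at 100% of the stretch of the path in which the bonds change the electronic energy at B3LYP-D3(BJ)/def2-SVP in the gas phase is 3.0 kcal/mol above the complex of the two partners, with C2-N1 at 1.38 Å (bond order 1.16), N5-C4 at 1.38 Å (1.06), C4-N1 at 2.63 Å (0.01).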